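The step is drawn as `N[N:9]=[C:6]=O.N[CH:8]=[O:4]>>N[N:9]1[C:6](=O)[O:4][C@H:8]1N`. In this step a carbon-nitrogen bond forms, a carbon-oxygen bond forms, a carbon-nitrogen double bond becomes a single bond and a carbon-oxygen double bond becomes a single bond; the steps of its class, steps that start from two molecules, taken from a public data set and computed anew, all share this pattern of bonds between the same elements. For the class it counts which bonds change and which of them share an atom, nothing else in the molecules; no member has more than 9 non-hydrogen atoms.

Two small molecules stand on the left of this scheme. One is an isocyanate: its nitrogen, N9, carries an amino group and a double bond to C6, and C6 carries a double bond to a terminal oxygen. The other is formamide, in which C8 bears a hydrogen and an amino group and carries a double bond to O4. Four atoms react, two from each molecule: N9 and C6 of the isocyanate, C8 and O4 of formamide. The two atoms that each carry an amino group, N9 and C8, become bonded: N9-C8 forms. O4 bonds to the isocyanate carbon: C6-O4 forms. N9-C6 drops to a single bond, and C8-O4 drops to a single bond. At the saddle point the reacting atoms form a ring of four atoms.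

New in the product is a four-membered ring of N9, C6, O4 and C8. N9 now bears its amino group and single bonds to C6 and C8. C6, with its carbonyl oxygen, now bears both N9 and O4. O4 links C6 and C8, and C8 now bears a hydrogen, an amino group, N9 and O4, and is drawn as a stereocentre.

Both barriers count from the separated molecules, at B3LYP-D3(BJ)/def2-SVP, with geometries and harmonic frequencies of that level, as ideal gases at 298.15 K and 1 atm each; in this class two molecules meet at the saddle point. From electronic to Gibbs free energy a barrier adds three changes: zero-point energy, thermal enthalpy, and entropy times minus the temperature. The electronic barrier of this step, 17.0 kcal/mol, becomes 31.6 kcal/mol in free energy: the correction amounts to +14.6 kcal/mol. At the saddle point the two partners travel and tumble as one body; the free motion that is lost shows in the entropy term, +13.9 kcal/mol by itself. 46 steps counted for the class: a median correction of +14.1 kcal/mol, four in five between +12.8 kcal/mol and +15.1 kcal/mol; this step's correction lies inside that range. With 14.1 kcal/mol added, the electronic barrier met the barrier in free energy within 1.3 kcal/mol in at least four of five counted steps; the same serves for a further step of the class. 17.0 kcal/mol plus 14.1 kcal/mol makes 31.1 kcal/mol; computed: 31.6 kcal/mol; the gap, 0.5 kcal/mol, lies inside the margin.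

How often such an estimate holds was counted on some computed cases of the class; for further cases it may hold less often.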